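Read as drawn, the reaction `Fc1ccccc1[C:4]#[N+:8][O-:1].C[C:9]1=[CH:6]C1>>C[C@:9]12C[C@H:6]1[O:1][N:8]=[C:4]2c1ccccc1F` places an aromatic ring on one reacting carbon and a methyl group on another. The step drawn here, read from left to right, is a 1,3-dipolar cycloaddition of a nitrile oxide to an alkene.

The nitrile oxide carries its aromatic ring on C4: a benzene ring with a fluorine atom on the carbon next to the point of attachment. C4 is joined by a triple bond to N8, which bears a formal positive charge, and N8 is joined by a single bond to O1, which bears a formal negative charge. The alkene is a cyclopropene, a three-membered carbocycle that holds its double bond between C9 and C6. C9 bears the methyl group and C6 bears one hydrogen atom; the remaining ring member, a methylene carbon, is bonded to both of them. The fluorine atom stands on the aromatic ring, outside the set of reacting atoms.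

Two bonds form: C4-C9 joins the carbon end of the nitrile oxide to the alkene carbon with the methyl group, and O1-C6 joins its oxygen end to the alkene carbon with the hydrogen atom. The triple bond C4-N8 becomes a double bond, and C9-C6 drops to a single bond. At the transition state the reacting atoms form a ring of five atoms.

The product holds a new ring through C4, C9, C6, O1 and N8, which shares C9-C6 with the three-membered ring, and the formal charges on N8 and O1 are gone. C9 now bears C4 beside its methyl group, C6 now bears O1 beside its hydrogen atom, and both centres are drawn with a defined configuration.

The geometries come from B3LYP-D3(BJ)/def2-SVP; the barriers, electronic energies in the gas phase, count from the separated molecules. Between B3LYP-D3(BJ)/def2-SVP and B3LYP-D3(BJ)/def2-TZVP this step's barrier moves by +2.3 kcal/mol: from 8.0 kcal/mol to 10.3 kcal/mol. Among the 1,453 steps of its class computed alike the median move is +2.9 kcal/mol; between +2.1 kcal/mol and +4.0 kcal/mol lie eight of ten: this step lies inside that span. Add the class's median to a barrier at B3LYP-D3(BJ)/def2-SVP: in eight of ten or more of these steps the sum lay within 1.1 kcal/mol of the barrier at B3LYP-D3(BJ)/def2-TZVP; on a next step of the class allow for as much. For this step the sum is 10.9 kcal/mol and the barrier at B3LYP-D3(BJ)/def2-TZVP 10.3 kcal/mol: 0.6 kcal/mol apart, within the allowance.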